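Let us put the reactant on the board, `O[C@@H:2]([C:9]#[N:1])[CH2:8][CH3:6]`, and read what hangs on the reacting atoms. C2 is the stereocentre. It bears a hydroxyl group, a hydrogen, the cyano group made of C9 and N1, and an ethyl group made of the methylene C8 and the methyl C6. H6 is one of the hydrogens on C6.

From here we draw a fork. Channel 1 is `O[C@@H:2]([C:9]#[N:1])[CH2:8][CH3:6]>>[CH2:6]=[CH2:8].O[CH:2]=[C:9]=[NH:1]`. Between reactant and product N1-H6 forms, C6-H6 breaks and C8-C2 breaks. C6-C8 rises to a double bond, and so does C2-C9, while C9-N1 drops to a double bond. On the product side we have ethylene together with a ketenimine that keeps the hydroxyl group on C2. The reacting atoms N1, C9, C2, C8, C6 and H6 form a ring of six atoms at the transition state.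

Channel 2 is `CC[C@@H:2](O)[C:9]#[N:1]>>CC[C@@H:2](O)[N+:1]#[C-:9]`. Here the ethyl group is a bystander. C2-N1 forms and C2-C9 breaks, and the product is the isonitrile, drawn with a formal positive charge on N1 and a formal negative charge on C9.

What would one expect from the drawings alone? The forecaster reasoned that the nitrile nitrogen should be a poor taker of hydrogen in channel 1. It reasoned that the carbon-carbon single bond to be broken would have no special weakness, and that ethylene would give scant pull toward products. The forecaster thought that the hydroxyl group would help this channel only somewhat. For channel 2 the forecaster pictured positive character on the migrating carbon, which the oxygen lone pair and the alkyl branch should stabilise. The forecaster expected that channel 2 would have the lower barrier, and that the gap would be a matter of a few units.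

Now we need energies: what follows is electronic energy at ωB97X-D3/def2-TZVP in the gas phase wherever nothing else is named, with each barrier counted from the reactant as the data set optimised it. The energies at ωB97X-D3/def2-TZVP are those of the data set of Grambow, Pattanaik and Green; the set checked for each saddle point that the motion of the imaginary mode fits the bonds that change and reports no path followed down from any of them; bond orders, charges and any energy named at B3LYP-D3(BJ)/def2-SVP are ours, on the data set's geometries. On which of the two barriers sits where, the blind forecast that channel 2 would have the lower barrier holds: the barrier in electronic energy at ωB97X-D3/def2-TZVP in the gas phase (above the reactant as the data set optimised it) on channel 1, 75.1 kcal/mol, is higher than that on channel 2, 54.1 kcal/mol. As to the size of the difference, the blind forecast of 6.0 kcal/mol for the gap by which channel 2 would lie below the other, both barriers taken in electronic energy at ωB97X-D3/def2-TZVP in the gas phase (above the reactant as the data set optimised it), came out 15.0 kcal/mol too small.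

Let us look at each saddle point in turn. A word on terms: by bond order is meant the Wiberg bond order in the IAO basis, by charge the IAO charge, at B3LYP-D3(BJ)/def2-SVP on the data set's geometries. The optimised structure of the six-membered ring has 1.20 Å for N1-H6 and 1.49 Å for C6-H6 and 2.29 Å for C8-C2 at the transition state of channel 1. On the two breaking bonds we can say that C8-C2 and C6-H6 are about equally far along at the transition state of channel 1. As for where this saddle point sits between its two sides, the transition state of channel 1 is late. The transferred hydrogen and its two neighbours appear as H6 with a charge of 0.21 e at the transition state of channel 1, C6 with a charge of -0.39 e and N1 with a charge of -0.29 e.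

Next, the shift of the cyano group. Its saddle point shows 1.98 Å for C2-N1 and 1.92 Å for C2-C9 at the transition state of channel 2. For its position, the transition state of channel 2 is central. The three reacting atoms come as C2 with a charge of 0.23 e at the transition state of channel 2, C9 with a charge of -0.14 e and N1 with a charge of -0.27 e.

How do the two product sides compare? In the calculation, the reaction energy in electronic energy at ωB97X-D3/def2-TZVP in the gas phase (between the two sides as the data set optimised them) on channel 2, 16.0 kcal/mol, is lower than that on channel 1, 55.4 kcal/mol.

That leaves the outcome of the fork. No winner is named among these channels: the data set holds further channels from this reactant that are not told here. What we can write under the two arrows is this much: the barrier in electronic energy at ωB97X-D3/def2-TZVP in the gas phase (above the reactant as the data set optimised it) of channel 2 lies 21.0 kcal/mol below that of channel 1.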